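The bonds that have to be made and broken are read off the labelled reaction `CC[C:8]1=[C:3](Cl)[CH2:4][O:6][C:5](=O)[CH2:7]1>>CC[C:8]([C:3](Cl)=[CH2:4])=[CH2:7].O=[C:5]=[O:6]`. As drawn, from left to right, this step is a retro-hetero-Diels-Alder loss of carbon dioxide from a 3,6-dihydro-2-pyranone to a diene.

Two bonds have to break, C7-C5 and C4-O6, and both belong to the ring of the reactant `CC[C:8]1=[C:3](Cl)[CH2:4][O:6][C:5](=O)[CH2:7]1`, a six-membered cyclic ester. Going round this ring from the ester oxygen O6, the atoms are C5, C7, C8, C3 and C4. C5 is the carbonyl carbon: it bears an oxygen outside the ring and is bonded to O6 and C7. C7 and C4 are the two methylene carbons, C7 lying between C5 and C8, and C4 between C3 and O6. C8 and C3 share the one carbon-carbon double bond of the ring. C8 bears an ethyl group and C3 bears a chlorine atom. The bonds to these two substituents stay as drawn, and each methylene carbon keeps its two hydrogens.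

No bond has to form between atoms that are apart in the reactant: every pair of atoms bonded in a product is already bonded in the ring. The remaining changes are changes of bond order. C7-C8 rises to a double bond, C3-C4 rises to a double bond, and C8-C3 drops to a single bond. O6-C5 rises to a double bond. The ring is gone, and its six atoms are shared between two molecules. Four carbons make up the diene `[CH2:4]=[C:3](Cl)[C:8](=[CH2:7])CC`, with C7 and C4 as its two methylene ends, the ethyl group on C8 and the chlorine atom on C3. C5 and O6, with the carbonyl oxygen, make up carbon dioxide, `O=[C:5]=[O:6]`, where C5 bears two double bonds.

In this class one molecule passes through the saddle point; level, geometries and harmonic frequencies: B3LYP-D3(BJ)/def2-SVP; an ideal gas, 298.15 K, 1 atm; barriers count from the reactant at its lowest located minimum. From electronic to Gibbs free energy a barrier adds three changes: zero-point energy, thermal enthalpy, and entropy times minus the temperature. A correction of -1.3 kcal/mol leads from 39.9 kcal/mol in electronic energy to 38.6 kcal/mol in free energy. In the 491 reactions counted for this class the median correction is -2.2 kcal/mol, four in five from -2.9 kcal/mol to -1.4 kcal/mol; here it lies over that range. A margin of 0.8 kcal/mol around the electronic barrier less 2.2 kcal/mol took in at least four in five of these reactions: keep it for a further reaction. For this reaction the median correction gives 37.7 kcal/mol, the computed barrier 38.6 kcal/mol: a gap of 0.9 kcal/mol, outside the margin.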